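Start with what sits on the reacting atoms in `[CH:9]#[N+:4][O-:2].C[N:5]=[CH2:3]>>C[N:5]1[CH:9]=[N:4][O:2][CH2:3]1`. The nitrile oxide `[CH:9]#[N+:4][O-:2]` is a plain chain of C9, N4 and O2, with one hydrogen as the only group on C9, a plus charge drawn on N4 and a minus charge drawn on O2. The imine `[CH2:3]=[N:5]C` has a methyl group on N5 and two hydrogens on C3, a bare methylene end. As drawn, from left to right, this step is a 1,3-dipolar cycloaddition of a nitrile oxide to an imine. The product `C[N:5]1[CH:9]=[N:4][O:2][CH2:3]1` is a five-membered ring of one oxygen, two nitrogens and two carbons. Two new bonds close it: C9-N5 joins the nitrile oxide carbon to the imine nitrogen, and O2-C3 joins the oxygen to the methylene carbon. C9-N4 drops from a triple to a double bond, and N5-C3 drops to a single bond. N5 now carries three carbons: the methyl group, C3 and C9. The formal charges on N4 and O2 are gone, and the product is drawn neutral throughout. Only the level of the energy changes: the geometries are those of B3LYP-D3(BJ)/def2-SVP; by reaction energy is meant the difference between the separate, relaxed molecules of the two sides; the energies are electronic, in the gas phase. This step's reaction energy is -36.7 kcal/mol at B3LYP/def2-SVP and -40.5 kcal/mol at B3LYP-D3(BJ)/def2-SVP; the shift is -3.8 kcal/mol. For this class (74 counted steps), shifts run from -8.3 kcal/mol to -5.7 kcal/mol in eight cases of ten, with a median of -7.3 kcal/mol; this step is among those counted and lies over that span. For a further step in this class, the class's rule gives its reaction energy at B3LYP-D3(BJ)/def2-SVP as the one at B3LYP/def2-SVP less 7.3 kcal/mol, usually to within 1.6 kcal/mol, as far as that span reaches from the median; that margin is on the change of level alone. Applied to this step, the rule turns -36.7 kcal/mol into -44.0 kcal/mol (less 7.3 kcal/mol), against -40.5 kcal/mol at B3LYP-D3(BJ)/def2-SVP, a gap of 3.5 kcal/mol, outside the margin.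

How often such an estimate holds was counted on some computed cases of the class; for further cases it may hold less often.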